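`FC(F)(F)c1cccc([C:1]([CH:10]=[C:4]=[O:9])=[O:7])c1.CO[C:5]#[CH:3]`

Study notes, one cycloaddition step, structures first. C1 is a ketone carbon bearing O7 and an aryl ring with a trifluoromethyl group in the meta position. C10 carries one hydrogen and links C1 to C4, the central ketene carbon, which is double-bonded to O9. On the alkyne, C5 bears the methoxy group and C3 carries the terminal hydrogen. The reaction as drawn: `FC(F)(F)c1cccc([C:1]([CH:10]=[C:4]=[O:9])=[O:7])c1.CO[C:5]#[CH:3]>>CO[c:5]1[o:7][c:1](-c2cccc(C(F)(F)F)c2)[cH:10][c:4](=[O:9])[cH:3]1`. Two bonds form, O7-C5 and C4-C3. The product ring has six atoms. As drawn, from left to right, this step is a [4+2] cycloaddition of an alpha-oxoketene with an alkyne to a 4H-pyran-4-one.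

The forecaster reasoned that C4 would be the most electrophilic site of the ketene partner. The aryl ketone and its trifluoromethyl group should sharpen that site further. The forecaster reasoned that the methoxy group would push electron density onto C3 and make it the nucleophilic end. The forecaster expected a fast addition from this match of polarities. On the energy of the whole step, the forecaster reasoned that two pi bonds would be traded for two sigma bonds. The conjugated product ring should add further stabilisation.

Barriers are counted from the separated molecules; unless something else is named they are given in electronic energy, in the gas phase, at ωB97M-V/def2-TZVP//B3LYP-D3(BJ)/def2-SVP. The saddle point stands at a barrier in electronic energy above the separated molecules at ωB97M-V/def2-TZVP//B3LYP-D3(BJ)/def2-SVP in the gas phase that comes to 9.3 kcal/mol. The blind forecast of 11.0 kcal/mol for the barrier in electronic energy above the separated molecules at ωB97M-V/def2-TZVP//B3LYP-D3(BJ)/def2-SVP in the gas phase was 1.7 kcal/mol too high, which counts as a hit.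

Now the same saddle point in other kinds of energy. Zero-point energy is the vibrational energy that a molecule keeps even at absolute zero. With that term included, the calculation has a barrier in electronic energy with zero-point energy above the separated molecules at ωB97M-V/def2-TZVP//B3LYP-D3(BJ)/def2-SVP in the gas phase that comes to 10.1 kcal/mol. Enthalpy gives a barrier in enthalpy above the separated molecules at ωB97M-V/def2-TZVP//B3LYP-D3(BJ)/def2-SVP in the gas phase that comes to 9.8 kcal/mol. Moving to free energy brings a barrier in free energy (harmonic, 1 atm) above the separated molecules at ωB97M-V/def2-TZVP//B3LYP-D3(BJ)/def2-SVP in the gas phase that comes to 22.6 kcal/mol. Treating the low modes differently gives a barrier in free energy (low modes after Grimme, 1 atm) above the separated molecules at ωB97M-V/def2-TZVP//B3LYP-D3(BJ)/def2-SVP in the gas phase that comes to 23.3 kcal/mol. Switching the standard state gives a barrier in free energy (harmonic, 1 M) above the separated molecules at ωB97M-V/def2-TZVP//B3LYP-D3(BJ)/def2-SVP in the gas phase that comes to 20.7 kcal/mol. With both changes in place, the value is a barrier in free energy (low modes after Grimme, 1 M) above the separated molecules at ωB97M-V/def2-TZVP//B3LYP-D3(BJ)/def2-SVP in the gas phase that comes to 21.4 kcal/mol.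

Back to electronic energy, with the geometries untouched and the functional and basis changed: with the saddle point and the minima on both sides kept as optimised at B3LYP-D3(BJ)/def2-SVP, the barrier in electronic energy above the separated molecules in the gas phase comes to 2.5 kcal/mol at B3LYP-D3(BJ)/def2-SVP, 2.3 kcal/mol at PBE0-D3(BJ)/def2-SVP, 4.8 kcal/mol at PBE0-D3(BJ)/def2-TZVP, 10.0 kcal/mol at ωB97X-D/def2-TZVP and 9.3 kcal/mol at ωB97M-V/def2-TZVP. As shifts from the geometry's own level, going from B3LYP-D3(BJ)/def2-SVP to PBE0-D3(BJ)/def2-SVP//B3LYP-D3(BJ)/def2-SVP, in electronic energy in the gas phase, moves the barrier, counted from the separated molecules, by 0.2 kcal/mol, which counts as about the same. For the larger basis, going from B3LYP-D3(BJ)/def2-SVP to PBE0-D3(BJ)/def2-TZVP//B3LYP-D3(BJ)/def2-SVP, in electronic energy in the gas phase, raises the barrier, counted from the separated molecules, by 2.3 kcal/mol. The last of these shifts: going from B3LYP-D3(BJ)/def2-SVP to ωB97X-D/def2-TZVP//B3LYP-D3(BJ)/def2-SVP, in electronic energy in the gas phase, raises the barrier, counted from the separated molecules, by 7.5 kcal/mol.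

Two solvents come last, each with two continuum models. With the first solvent, going from the gas phase to a conductor-like polarizable continuum model of toluene at B3LYP-D3(BJ)/def2-SVP, in electronic energy, raises the barrier, counted from the separated molecules, by 1.6 kcal/mol, and going from the gas phase to the SMD (solvation model based on density) continuum model of toluene at B3LYP-D3(BJ)/def2-SVP, in electronic energy, raises the barrier, counted from the separated molecules, by 1.3 kcal/mol. With the second, going from the gas phase to a conductor-like polarizable continuum model of acetonitrile at B3LYP-D3(BJ)/def2-SVP, in electronic energy, raises the barrier, counted from the separated molecules, by 3.0 kcal/mol, and going from the gas phase to the SMD (solvation model based on density) continuum model of acetonitrile at B3LYP-D3(BJ)/def2-SVP, in electronic energy, raises the barrier, counted from the separated molecules, by 2.7 kcal/mol.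

Now where the step leads. The path gives a reaction energy in electronic energy between the minima at the two ends of the path at ωB97M-V/def2-TZVP//B3LYP-D3(BJ)/def2-SVP in the gas phase that comes to -63.7 kcal/mol. The two sides show a reaction energy in electronic energy between the separate, relaxed molecules of the two sides at ωB97M-V/def2-TZVP//B3LYP-D3(BJ)/def2-SVP in the gas phase that comes to -68.8 kcal/mol. The blind forecast of -64.0 kcal/mol for the reaction energy in electronic energy between the separate, relaxed molecules of the two sides at ωB97M-V/def2-TZVP//B3LYP-D3(BJ)/def2-SVP in the gas phase was 4.8 kcal/mol too high.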